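A: Begin with what the forecaster could see: the two drawn structures, `C[C@H:9]([NH2:7])[CH:4]=[C:2](O)O` and `C/C=C/C(N)(O)O`, the list of bonds that change, the level and the medium. It saw no energy, no length, no bond order.

B: And what do the structures say by themselves?

A: N7 sits on C9, the carbon that also bears the methyl group. C9 is joined to C4, and C4 is doubly bonded to C2, which carries two hydroxyl groups. In the product N7 sits on C2. C2-N7 forms, C9-N7 breaks. C2-C4 drops to a single bond, and C9-C4 rises to a double bond. Written with labels, the step is `C[C@@H:9]([CH:4]=[C:2](O)O)[NH2:7]>>C/[CH:9]=[CH:4]/[C:2](O)(O)[NH2:7]`.

B: Then the reacting atoms close a ring of four at the saddle point. What did the forecaster make of that?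

A: The forecaster reasoned that an amino shift of this kind across three carbons is electronically disfavoured and should cost a great deal. It thought that two things would soften the cost. The forecaster pictured nitrogen keeping its lone pair while bridging, so that the three carbons would take on positive charge at C9 and C2. The forecaster argued that the oxygen lone pairs on C2 would stabilise that charge, and that the methyl group on C9 would help at the other end. The barrier was therefore expected to come below that of an unassisted shift.

B: And the geometry?

A: The forecaster judged the two ends of the path to be alike in stability, so it expected both carbon-nitrogen contacts to be stretched to a like degree. The breaking contact was expected to be the longer of the two. From the same balance it expected a central transition state.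

B: Good. Geometry before energy. Where does the new bond stand at the optimised saddle point?

A: The optimised structure has C2-N7 at 1.59 Å at the transition state, against C2-N7 at 1.44 Å at the product end of the path. For that contact, the blind forecast of 1.95 Å for C2-N7 at the transition state came out 0.36 Å too long.

B: And the bond that is being given up?

A: It starts with C9-N7 at 1.49 Å at the reactant end of the path, and the saddle point shows C9-N7 at 1.78 Å at the transition state. The forecast of 2.05 Å for C9-N7 came out 0.27 Å too long.

B: Which of the two stretches carries the motion over the top?

A: The saddle point has a single imaginary frequency of 526i cm-1. Within that mode, of the stretching of the two forming and breaking bonds in the imaginary mode, C9-N7 makes up 94%.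

B: Lengths are one gauge. How far have the bonds come electronically?

A: A convention is needed here: by bond order is meant the Wiberg bond order in the IAO basis, by charge the IAO charge, at B3LYP-D3(BJ)/def2-SVP. On that gauge C2-N7 has covered 78% of the way to its product bond order at the transition state, while C9-N7 has covered 35% of the way to its product bond order. The carbon frame shows a C2-C4 bond order of 1.06 and a C9-C4 bond order of 1.21.

B: And both carbon-nitrogen bonds as a pair?

A: On average the two forming and breaking bonds stand at 56% of their change in bond order. On the position of the saddle point along the path, the blind forecast that the transition state would be central holds: the saddle point is central.

B: Now the energy. From where do you count?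

A: The convention is this: barriers are counted from the minimum at the reactant end of the path; unless something else is named they are given in electronic energy, in the gas phase, at ωB97M-V/def2-TZVP//B3LYP-D3(BJ)/def2-SVP. Between the two ends the calculation finds a 3.6 kcal/mol reaction energy in electronic energy between the minima at the two ends of the path at ωB97M-V/def2-TZVP//B3LYP-D3(BJ)/def2-SVP in the gas phase. At this level the step is more uphill than the forecaster expected when it judged the two ends alike in stability.

B: How high is the climb, and does it depend on the functional?

A: On the same geometries, one functional yields a barrier in electronic energy above the minimum at the reactant end of the path at B3LYP-D3(BJ)/def2-SVP in the gas phase that comes to 73.0 kcal/mol. A second yields a barrier in electronic energy above the minimum at the reactant end of the path at M06-2X/def2-TZVP//B3LYP-D3(BJ)/def2-SVP in the gas phase that comes to 70.9 kcal/mol. The third yields a barrier in electronic energy above the minimum at the reactant end of the path at ωB97M-V/def2-TZVP//B3LYP-D3(BJ)/def2-SVP in the gas phase that comes to 68.6 kcal/mol.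

B: And the estimate made from the structures alone?

A: As to the height, the blind forecast of 40.0 kcal/mol for the barrier in electronic energy above the minimum at the reactant end of the path at ωB97M-V/def2-TZVP//B3LYP-D3(BJ)/def2-SVP in the gas phase came out 28.6 kcal/mol too low.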